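The bonds to account for in `COC(=O)[C:9]#[N+:7][S-:1].C[C:5]1=[CH:4]C1>>COC(=O)[C:9]1=[N:7][S:1][C@@:5]2(C)C[C@@H:4]12` are C9-C4 and S1-C5, which form, while no bond breaks outright. C9-N7 is drawn triple on the left and double on the right. C4-C5 drops to a single bond.

The step drawn here, read from left to right, is a 1,3-dipolar cycloaddition of a nitrile sulfide to an alkene.

Partner A is `COC(=O)[C:9]#[N+:7][S-:1]`, which bears S1, N7 and C9, and partner B is `C[C:5]1=[CH:4]C1`, which bears C4 and C5. The ester group sits on C9, and N7 links C9 to S1, the sulfur end of the chain. C5 bears a methyl group, C4 a hydrogen, and a methylene closes the ring of partner B. The product holds a five-membered ring fused to the three-membered ring that partner B brings.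

What has to be known? How long is each new bond at the saddle point, how much bonding does each carry there, and where does that point lie between the two ends of the path?

The calculation locates a saddle point with a single imaginary frequency of 313i cm-1. The path runs in one stage. What moves across that saddle point? Of the stretching of the two forming bonds in the imaginary mode, C9-C4 makes up 77%. Now the distances: the optimised structure has 2.32 Å for C9-C4 and 3.03 Å for S1-C5 at the transition state. Set beside these, the finished ring has C9-C4 measuring 1.49 Å at the product end of the path and S1-C5 measuring 1.83 Å.

How much bonding do those distances carry? The bond orders are of Wiberg's kind, in the IAO basis and the charges are IAO charges, at B3LYP-D3(BJ)/def2-SVP. The two forming bonds come out with C9-C4 with a bond order of 0.20 at the transition state and S1-C5 with a bond order of 0.14. And the two multiple bonds of the drawing? The same structure has C9-N7 with a bond order of 2.17 and C4-C5 with a bond order of 1.69. How far along the path does all this place the saddle point? On average the two forming bonds stand at 17% of their change in bond order, and the saddle point is early.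

Which partner's filled orbital lies closer to the other's empty one? The gap from the HOMO of partner A to the LUMO of partner B at B3LYP-D3(BJ)/def2-SVP, 7.0 eV, is larger than the gap from the HOMO of partner B to the LUMO of partner A at B3LYP-D3(BJ)/def2-SVP, 4.1 eV.

Energies come next. Barriers are counted from the separated molecules; unless something else is named they are given in electronic energy, in the gas phase, at ωB97M-V/def2-TZVP//B3LYP-D3(BJ)/def2-SVP. What does it cost to bend each partner into its shape at the saddle point? In the calculation, the electronic distortion energy of partner A at B3LYP-D3(BJ)/def2-SVP in the gas phase, 7.9 kcal/mol, is larger than that of partner B, 3.9 kcal/mol. Against that cost stands an electronic interaction energy of -12.1 kcal/mol between the two distorted partners at the transition state at B3LYP-D3(BJ)/def2-SVP in the gas phase.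

How high, then, is the climb? The computed step has a barrier of 4.2 kcal/mol in electronic energy above the separated molecules at ωB97M-V/def2-TZVP//B3LYP-D3(BJ)/def2-SVP in the gas phase. And where does the step end? The path arrives at a reaction energy in electronic energy between the separate, relaxed molecules of the two sides at ωB97M-V/def2-TZVP//B3LYP-D3(BJ)/def2-SVP in the gas phase that comes to -84.0 kcal/mol.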